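The problem as it is set: methanol `CO` and the diimine `[H]/N=C\C=N\[H]` react in one step, `C[OH:5].[H]/N=[CH:7]\[CH:9]=N\[H]>>[H]/N=[CH:9]/[O:5]C.N=[CH2:7]`. How high is the barrier, and which of the two forming bonds, O5-C9 or H5-C7, is further along at the transition state? On the convention of the answer: barriers are counted from the separate reactants, each as the data set optimised it on its own; unless something else is named they are given in electronic energy, in the gas phase, at B3LYP-D3/TZVP. The RGD1 data set reports no path followed from this saddle point at a DFT level; it assigned the saddle point to this reaction with a trained classifier; the energies, at B3LYP-D3/TZVP, are the set's own, and the bond orders and charges are ours, at B3LYP-D3(BJ)/def2-SVP on the set's geometries.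

What has to be known to begin with is which bonds change. In the reactants H5 is bonded to O5 in methanol, and C7 is bonded to C9 between the two imine groups. In the products O5 is bonded to C9 and the former H5 to C7. So O5-H5 breaks, C7-C9 breaks, O5-C9 forms and H5-C7 forms. What kind of transition state follows from that list? The four reacting atoms close a ring of four atoms, and the drawn labels offer no other ring.

How high should such a ring sit? The forecaster reasoned that a four-membered exchange of single bonds is a poor arrangement, since the orbitals on carbon could not point at the leaving and the incoming partner at once. It reasoned that the hydrogen would have to go to carbon and not to a heteroatom, and that a strong bond from oxygen to hydrogen would have to be given up. The forecaster thought that methanol, with no base at hand, would be a weak nucleophile toward a neutral carbon. It expected the imine groups to soften the barrier somewhat. For this case the calculation gives a barrier of 76.3 kcal/mol in electronic energy at B3LYP-D3/TZVP in the gas phase (above the separate reactants, each as the data set optimised it on its own). On the barrier: the blind forecast of 58.0 kcal/mol for the barrier in electronic energy at B3LYP-D3/TZVP in the gas phase (above the separate reactants, each as the data set optimised it on its own) lies 18.3 kcal/mol under the calculated value.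

What do the two sides say about the balance of the step? The calculation gives a -1.9 kcal/mol reaction energy in electronic energy at B3LYP-D3/TZVP in the gas phase (between the molecules of the two sides, each as the data set optimised it on its own). For the way back it gives a reverse barrier in electronic energy at B3LYP-D3/TZVP in the gas phase (above the separate products, each as the data set optimised it on its own) that comes to 78.1 kcal/mol.

Where do the four atoms stand at the saddle point? The forecaster expected the carbon-carbon bond to be stretched well past a normal single bond. It expected the new bond from oxygen to carbon to be long at that point. In the calculated geometry the ring shows H5-C7 at 1.57 Å and O5-C9 at 1.64 Å and O5-H5 at 1.10 Å and C7-C9 at 2.15 Å at the transition state. On the forming bond to oxygen: the forecast of 1.85 Å for O5-C9 is 0.21 Å longer than the calculated value. On the breaking bond between the carbons: the forecast of 2.05 Å for C7-C9 is 0.10 Å shorter than the calculated value and counts as a hit.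

A length alone does not say what share of its change a bond has made, so a second measure has to be defined. On that measure: charges are IAO charges and bond orders are Wiberg bond orders in the IAO basis, at B3LYP-D3(BJ)/def2-SVP on the data set's geometries. For the two forming bonds, the bond order of O5-C9 at the transition state, 0.64, is larger than that of H5-C7, 0.26. Set against the reactant and product values of each bond: O5-C9 stands at 58% of its change in bond order at the transition state, and H5-C7 stands at 28% of its change in bond order. Where does the charge sit in the ring? The calculation gives -0.23 e on C7 and 0.32 e on H5. On the four changing bonds as a set: on average the four forming and breaking bonds stand at 48% of their change in bond order.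

Answer: a barrier of 76.3 kcal/mol in electronic energy at B3LYP-D3/TZVP in the gas phase (above the separate reactants, each as the data set optimised it on its own); O5-C9 further along than H5-C7 at the transition state.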